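`CO[C:2]1=[C:8](OC)[C@@H:9](C(C)C)[C:3]1=O`

One bond has to break, C3-C9, and three others change their order: C3-C2 rises to a double bond, C8-C9 rises to a double bond, and C2-C8 drops to a single bond. No bond forms between atoms that were unbonded in the starting molecule. That molecule is `COC1=C(OC)[C@@H](C(C)C)C1=O`, a ketone built on a four-membered carbon ring that also holds one carbon-carbon double bond. With the reacting atoms labelled, it is `CO[C:2]1=[C:8](OC)[C@@H:9](C(C)C)[C:3]1=O`. Around the ring the atoms run C2, C8, C9, C3 and back to C2. C3 is the carbonyl carbon, bonded to C2 and C9. C2 and C8 are the two alkene carbons of the ring, and each bears a methoxy group. C9 is the saturated ring atom: it bears a hydrogen and an isopropyl group and is the stereocentre of the molecule. The bond that breaks therefore joins the carbonyl carbon to the carbon with the isopropyl group, and each end of it has a methoxy-bearing ring neighbour. The product is `COC(=C=O)/C(=C\C(C)C)OC`, an open chain with no ring left, labelled `CO[C:2](/[C:8](OC)=[CH:9]\C(C)C)=[C:3]=O`. C3 ends as the central atom of a cumulated unit, between C2 and its oxygen. Both methoxy groups stay on their atoms, one on C2 at that cumulated unit, the other on C8 in the new alkene. C9 keeps its hydrogen and its isopropyl group and is now an alkene carbon, and the stereocentre of the reactant has given way to a stereogenic double bond. Across that double bond, as drawn, the isopropyl group stands cis to C2 and trans to the methoxy group on C8. 42 reactions that we have computed ourselves make up a card of this reaction's class: each, as drawn, an electrocyclic ring opening of a cyclobutenone to a vinylketene, each with a path that joins its two ends; all of them are computed here along the path that forms the new stereogenic double bond in the (E) form, and have an alkyl group as their varied group. A barrier counts from the minimum at the reactant end of the path; all energies are electronic, at ωB97M-V/def2-TZVP//B3LYP-D3(BJ)/def2-SVP in the gas phase. Eight of ten barriers of the card lie between 25.0 kcal/mol and 33.3 kcal/mol; the median is 29.1 kcal/mol. Tried on its own members, each left out in turn, the median of the others misses the calculated barrier by 2.5 kcal/mol on the mean; 48% of these estimates lie within two kcal/mol. This reaction's own estimate, made without it, is 29.1 kcal/mol. Calculated, the barrier is 34.1 kcal/mol. Against the card's middle eight tenths this barrier lies over the span's upper end. The estimate came out 5.0 kcal/mol too low, a miss larger than the card's mean error of 2.5 kcal/mol. At the saddle point, C3-C9 measures 2.09 Å to 2.19 Å in eight of ten of the card's reactions, 2.11 Å by the card's estimate and 2.28 Å in the calculation. The saddle point is late, judged by how far the bond changes have come.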